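The question is which bonds change, and between which labelled atoms, in the step `c1ccc(-[c:1]2nc[cH:4][n:7][n:2]2)cc1.c1csc([C:5]#[CH:8])c1>>c1ccc(-[c:1]2nc[cH:4][cH:8][c:5]2-c2cccs2)cc1.[N:7]#[N:2]`.

A phenyl group sits on C1 of `c1ccc(-[c:1]2nc[cH:4][n:7][n:2]2)cc1`, a six-membered ring of three nitrogen atoms and three carbon atoms. In that ring C1 is bonded to N2 and to an unlabelled nitrogen atom, while C4 bears one hydrogen atom and is bonded to N7 and to an unlabelled carbon atom. N2 and N7 are bonded to each other, and C1 and C4 stand opposite each other in the ring. The other molecule, `[CH:8]#[C:5]c1cccs1`, is a terminal alkyne: C5 bears a thiophene ring through that ring's carbon next to sulfur, and C8 bears one hydrogen atom.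

The step drawn here, read from left to right, is a Diels-Alder reaction of a triazine or pyridazine with an alkyne in which dinitrogen leaves in the same kinetic step. From the saddle point the path followed at this level leads down to the aromatic ring and dinitrogen and passes the bicyclic adduct's geometry without stopping at a minimum.

Two bonds form: C1-C5 joins the carbon that bears the phenyl group to the alkyne carbon that bears the thiophene ring, and C4-C8 joins the ring carbon that bears hydrogen to the alkyne carbon that bears hydrogen. Two bonds break, C1-N2 and N7-C4, and N2 and N7 leave as `N#N`, drawn with a triple bond between them. C5-C8, drawn as a triple bond in the alkyne, is a ring bond in the pyridine `c1ccc(-[c:1]2nc[cH:4][cH:8][c:5]2-c2cccs2)cc1`, whose six ring atoms are C1, the unlabelled nitrogen atom, the unlabelled carbon atom, C4, C8 and C5.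

Nothing was optimised in a solvent model: the gas-phase geometries are kept, and the energy in such a model is computed on them as they are; every barrier here is an electronic energy at B3LYP-D3(BJ)/def2-SVP; a barrier is counted from the separated molecules. The barrier of this step is 14.1 kcal/mol in a conductor-like polarizable continuum model of acetonitrile, 14.7 kcal/mol in the SMD (solvation model based on density) continuum model of acetonitrile; that makes a shift of +0.6 kcal/mol. Taking the 208 counted steps of the class together, this change of model moves the barrier by +0.9 kcal/mol in the median; +0.4 kcal/mol to +1.4 kcal/mol covers eight of ten steps; this step belongs to those counted and lies within that span. Should a further step of the class come up, the estimate of the barrier in the SMD model of acetonitrile is the value in the conductor-like model of acetonitrile plus 0.9 kcal/mol; the margin that goes with the estimate is 0.5 kcal/mol, the farthest that the span runs from its median; that margin is on the change of model alone; the margin of this class is larger than half of its median shift (0.5 kcal/mol against 0.9 kcal/mol): in eight of ten counted steps the barrier shifts the same way, by +0.4 kcal/mol at one end and +1.4 kcal/mol at the other. Worked through for this step, 14.1 kcal/mol plus 0.9 kcal/mol equals 15.0 kcal/mol, beside 14.7 kcal/mol computed in the SMD model of acetonitrile; the gap, 0.3 kcal/mol, lies inside the margin; had nothing been added, 0.6 kcal/mol would lie between the two. On the same geometries the more reliable ωB97M-V/def2-TZVP puts this step's gas-phase barrier 9.7 kcal/mol higher than B3LYP-D3(BJ)/def2-SVP does.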